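On seeing `[CH2:5]=[N:1][N:7](N)[CH:9](C)[CH3:8]`, the forecaster thought of a hydrogen handed round a ring of six atoms. The ring can be read off the drawing: H8, C8, C9, N7, N1 and C5. H8 sits on a methyl carbon of the isopropyl group, and C5 is the methylene end of the carbon-nitrogen double bond.

Which bonds have to change? C5-H8 forms, H8-C8 breaks and N7-C9 breaks. The fragments that leave are `[CH2:8]=[CH:9]C` and `[CH3:5]/[N:1]=[N:7]/N`. In the drawn structures C9-C8 rises to a double bond, N7-N1 rises to a double bond, and C5-N1 drops to a single bond.

How high should the climb be? The forecaster reasoned that breaking a carbon-nitrogen bond and a carbon-hydrogen bond in one step would be costly, and that the forming pi bonds would repay only part of it. It reasoned that the lone pair of the amino group on N7 would stabilise the developing nitrogen-nitrogen double bond. The methyl group on C9 was expected to ease the cleavage at that carbon. The barrier was therefore expected to lie somewhat below that of an all-carbon analogue.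

What should the saddle point look like? The forecaster pictured the hydrogen roughly midway between its two carbons. It expected the carbon-nitrogen bond to be considerably stretched but not yet gone. From this the forecaster inferred a transition state in the middle of the path.

Now the geometry. The calculation locates a saddle point with lengths of 1.43 Å for C5-H8 and 1.32 Å for H8-C8 and 2.14 Å for N7-C9 at the transition state. For reference, the minima have N7-C9 at 1.48 Å at the reactant end of the path and H8-C8 at 1.10 Å. The vibration that carries the molecule over the top is a single imaginary frequency of 1218i cm-1; within it, C5-H8 makes up 51% of the stretching of the three forming and breaking bonds in the imaginary mode, and N7-C9 makes up 1% of the stretching of the three forming and breaking bonds in the imaginary mode.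

How far has each bond changed? Here by bond order is meant the Wiberg bond order in the IAO basis, by charge the IAO charge, at B3LYP-D3(BJ)/def2-SVP. The calculation gives C5-H8 with a bond order of 0.40 at the transition state, H8-C8 with a bond order of 0.51 and N7-C9 with a bond order of 0.38. Counted as progress, the three forming and breaking bonds have made 50% of their change in bond order on average. As for the course of the path, the path has a single stage.

What does the climb cost? For the energies, the level is M06-2X/def2-TZVP//B3LYP-D3(BJ)/def2-SVP in the gas phase and the energies are given in electronic energy, unless something else is named; a barrier is counted from the minimum at the reactant end of the path. The calculation gives a barrier of 44.8 kcal/mol in electronic energy above the minimum at the reactant end of the path at M06-2X/def2-TZVP//B3LYP-D3(BJ)/def2-SVP in the gas phase. Across the step it gives a reaction energy of 2.7 kcal/mol in electronic energy between the minima at the two ends of the path at M06-2X/def2-TZVP//B3LYP-D3(BJ)/def2-SVP in the gas phase.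

That leaves the verdicts. On the forming bond to hydrogen: the blind forecast of 1.40 Å for C5-H8 at the transition state came out 0.03 Å too short, which counts as a hit. On the breaking bond at nitrogen: the forecast of 2.10 Å for N7-C9 came out 0.04 Å too short, which counts as a hit. On the place of the saddle point along the path: the blind forecast that the transition state would be central holds: this is a central transition state. On the energy: the blind forecast of 38.0 kcal/mol for the barrier in electronic energy above the minimum at the reactant end of the path at M06-2X/def2-TZVP//B3LYP-D3(BJ)/def2-SVP in the gas phase came out 6.8 kcal/mol too low.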